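In `O[C:7]1=[CH:5]O[CH2:1][CH2:6][NH:8]1>>O/[C:7]([C@@H:5]1O[CH2:1]1)=[NH+:8]/[CH2-:6]` the bond to be made is C1-C5 and the bond to be broken is C1-C6. A class here gathers steps in which the same bonds change; in this step a carbon-carbon bond forms, a carbon-carbon bond breaks, a carbon-nitrogen single bond becomes a double bond and a carbon-carbon double bond becomes a single bond; its fellow members are steps that start from one molecule, from a public data set, recomputed here. The sorting looks at the changing bonds and at which of them share an atom, at nothing beyond in the molecule; the members hold up to 9 non-hydrogen atoms.

What is the starting molecule? It is a neutral six-membered ring with one oxygen and one nitrogen in it. Round the ring stand C7, C5, the ring oxygen, C1, C6 and N8, and N8 is bonded back to C7.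

What sits at the reacting atoms? C7 carries a hydroxyl group and is double-bonded to C5. C5 carries one hydrogen and the ring oxygen. C1 and C6 are neighbouring methylene carbons: C1 is attached to the ring oxygen and C6 to N8. N8 carries one hydrogen.

Which atoms do the changes join and part? C1-C5 forms between the two carbons on either side of the ring oxygen. C1-C6 breaks, and the six-membered ring is opened. C7-C5 drops to a single bond.

What is new in the product? A three-membered ring of C1, C5 and the oxygen has appeared, and C5 is drawn as a stereocentre in it. C7 now has a double bond to N8, which bears a positive formal charge. C6 is a terminal methylene on N8 with a negative formal charge.

In this class one molecule passes through the saddle point; its barriers here are measured from the minimum at the reactant end of the path, at B3LYP-D3(BJ)/def2-SVP, on that level's own geometries and harmonic frequencies, the gas ideal at 1 atm, 298.15 K. A Gibbs free energy of activation adds to the electronic barrier the changes in zero-point energy, thermal enthalpy and, times minus the temperature, entropy. For this step the calculation gives 86.8 kcal/mol in electronic energy and 82.7 kcal/mol in free energy: its correction is -4.1 kcal/mol. One molecule keeps its translation and nearly all its rotation: the entropy term alone comes to -0.8 kcal/mol. Among 36 steps of this class the correction runs from -3.8 kcal/mol to -0.8 kcal/mol in four cases of five, with -2.3 kcal/mol as its median; the step told here lies under that range. On a further step of the class take 2.3 kcal/mol off the electronic barrier and keep a margin of 1.5 kcal/mol: that held in at least four of five counted steps. Tried on this step: 86.8 kcal/mol with 2.3 kcal/mol taken off comes to 84.5 kcal/mol; the calculation gives 82.7 kcal/mol: 1.8 kcal/mol off, outside the margin.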